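On seeing the structures, the forecaster thought of an alkyl shift tied to a proton transfer. What has to be known before any of that can be weighed? To begin with, what the drawing itself says. The reactant `C[CH:8]1C([C:6](O)=[O:2])[CH:7]1[NH2:5]` is a three-membered carbon ring that carries a methyl group on C8, an amino group on C7 and a carboxyl group on the remaining ring carbon. The product `[H]/[N:5]=[CH:7]/C1[C:6](O)([OH:2])[CH:8]1C` is again a three-membered ring, but now C6 belongs to it and bears two hydroxyl groups, while C7 stands outside the ring as an imine carbon. Four bonds have to be made or given up. C8-C6 forms and O2-H5 forms. C7-C8 breaks and N5-H5 breaks. C7-N5 rises to a double bond, and C6-O2 drops to a single bond.

The forecaster reasoned that the carbon migration would be the costly part. It reasoned that a carbonyl carbon should be a poor acceptor for a migrating alkyl carbon, and that only the nitrogen lone pair would push the shift along. The forecaster judged that the product trades two well stabilised groups for an imine and a ring with two hydroxyl groups on one carbon, so that the step should cost energy. The opening of the old ring was thought to help, but the forecaster argued that the ring would be rebuilt at once around C6. From all this it expected a high barrier. From the energy cost it inferred that the transition state should lie late. The forecaster pictured the migrating carbon as partly bonded to both of its termini, and it expected a C8-C6 distance to suit that. The proton path through a cyclic arrangement should be comfortable in the forecaster's view, so the proton was expected to be on its way to O2 with N5-H5 stretched.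

Which distance should be asked for at the start? The carbon that migrates has a bond to make. The optimised saddle point, in which the reacting atoms form a ring of six atoms, has C8-C6 measuring 1.86 Å at the transition state, and the same bond ends as C8-C6 measuring 1.49 Å at the product end of the path. The blind forecast of 2.00 Å for C8-C6 at the transition state was 0.14 Å too long, which counts as a hit.

How far has the proton left nitrogen? The starting geometry has N5-H5 measuring 1.02 Å at the reactant end of the path. At the saddle point the calculation finds N5-H5 measuring 1.08 Å at the transition state, with O2-H5 measuring 1.59 Å. On this bond to hydrogen, the forecast of 1.30 Å for N5-H5 was 0.22 Å too long.

Distances alone do not say how much of each change is done. For that a measure of bonding is needed, and its definition comes with it: charges are IAO charges and bond orders are Wiberg bond orders in the IAO basis, at B3LYP-D3(BJ)/def2-SVP. For the bond of the old ring, C7-C8 stands at 75% of its change in bond order at the transition state. For the bond of the new ring, C8-C6 stands at 53% of its change in bond order. The two bonds to hydrogen can be taken as a pair: N5-H5 stands at 24% of its change in bond order, and O2-H5 stands at 21% of its change in bond order. What of the sequence on the way? Along the path C7-C8 changes before C8-C6, and along the path N5-H5 and O2-H5 change together. Over all four bonds, the four forming and breaking bonds have made 43% of their change in bond order on average at the transition state. Where that places the saddle point between the two ends: the blind forecast that the transition state would be late does not hold: the saddle point is central.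

What remains is the height, and a height means nothing until its convention is fixed: unless something else is named, an energy here is an electronic energy at M06-2X/def2-TZVP on geometries from B3LYP-D3(BJ)/def2-SVP in the gas phase, and a barrier is counted from the minimum at the reactant end of the path. The two ends of the path are separated by a reaction energy in electronic energy between the minima at the two ends of the path at M06-2X/def2-TZVP//B3LYP-D3(BJ)/def2-SVP in the gas phase that comes to 24.6 kcal/mol. Does the height depend on the functional? One check yields a 61.0 kcal/mol barrier in electronic energy above the minimum at the reactant end of the path at ωB97M-V/def2-TZVP//B3LYP-D3(BJ)/def2-SVP in the gas phase. The climb to the saddle point comes out as a 61.3 kcal/mol barrier in electronic energy above the minimum at the reactant end of the path at M06-2X/def2-TZVP//B3LYP-D3(BJ)/def2-SVP in the gas phase. The blind forecast of 45.0 kcal/mol for the barrier in electronic energy above the minimum at the reactant end of the path at M06-2X/def2-TZVP//B3LYP-D3(BJ)/def2-SVP in the gas phase was 16.3 kcal/mol too low.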